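Student: In `[OH:3][CH2:5][C:6](=[O:9])[CH:4]=[C:2]=[O:8]>>[O:3]=[CH2:5].[OH:9][c:6]1[c:2](=[O:8])[cH:4]1`, which bonds go when, and how high is the climb?

Start with what the drawn structures show. The reactant `[O:8]=[C:2]=[CH:4][C:6](=[O:9])[CH2:5][OH:3]` is a chain. At one end sits a hydroxyl group, O3 with H3, on the methylene carbon C5. C5 is bonded to the ketone carbon C6, which carries the carbonyl oxygen O9. On the other side of C6 comes C4, with one hydrogen, and C4 is doubly bonded to the ketene carbon C2, which carries O8. The products are formaldehyde, `C=O`, and the three-membered ring `[O:8]=[c:2]1[cH:4][c:6]1[OH:9]`, made of C6, C2 and C4.

Four bonds are made or lost as drawn. O3-H3 breaks and O9-H3 forms, so the hydrogen passes from one oxygen to the other. C5-C6 breaks, which sets C5 and O3 free as formaldehyde. C6-C2 forms, and that closes the ring.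

What would one expect from the structures alone? The forecaster reasoned that the hydrogen shift and the loss of C5-C6 belong together, in the manner of a retro-ene process. The forecaster thought the ring closure was a separate matter, since C2 would have to be reached by carbanion or enol character that develops at C6. It therefore expected C6-C2 to form only once C5-C6 was substantially broken. The forecaster pictured a path with two recognizable stages over one saddle point, where hydrogen shift and cleavage would fill the ascent and ring closure the descent. The forecaster judged that the saddle point should sit midway along the bond changes. It expected a barrier above the range of ordinary retro-ene fragmentations, because a carbon-carbon single bond is lost and a small ring is made.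

Now walk the path. Two conventions come in here: charges are IAO charges and bond orders are Wiberg bond orders in the IAO basis, and what follows is electronic energy at B3LYP-D3(BJ)/def2-SVP in the gas phase wherever nothing else is named, with each barrier counted from the minimum at the reactant end of the path.

Look at the reactant end, at where H3 stands between its two oxygens and at the gap between C6 and C2. The calculation gives a point there: 3% into the stretch of the path in which the bonds change, the electronic energy at B3LYP-D3(BJ)/def2-SVP in the gas phase stands at 8.7 kcal/mol above the minimum at the reactant end of the path; O9-H3 is 1.72 Å long (bond order 0.10), C6-C2 is 2.31 Å long (0.06), O3-H3 is 0.97 Å long (0.77), C5-C6 is 1.67 Å long (0.89).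

Next, look for the place where each bond passes the middle of its change. For the hydrogen, along the path O3-H3 and O9-H3 change together. For the two carbon-carbon bonds, C5-C6 is half changed at 49% of the stretch of the path in which the bonds change, while C6-C2 is half changed at 70% of that stretch. On the sequence: the blind forecast that C5-C6 would change before C6-C2 along the path holds: along the path C6-C2 lags behind C5-C6. On the shape of the path: the forecast that the path would run in two stages does not hold: the path has a single stage.

Where is the top? By the calculation, the transition state lies at 72% of the stretch of the path in which the bonds change. On its position: the blind forecast that the transition state would be central does not hold: judged by how far the bond changes have come, the transition state is late.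

How high is it? The calculation gives a barrier of 88.7 kcal/mol in electronic energy above the minimum at the reactant end of the path at B3LYP-D3(BJ)/def2-SVP in the gas phase. On the same geometries, a second level gives a barrier of 96.2 kcal/mol in electronic energy above the minimum at the reactant end of the path at ωB97M-V/def2-TZVP//B3LYP-D3(BJ)/def2-SVP in the gas phase. On the height: the blind forecast of 42.0 kcal/mol for the barrier in electronic energy above the minimum at the reactant end of the path at B3LYP-D3(BJ)/def2-SVP in the gas phase came out 46.7 kcal/mol too low.

Finally, go past the top to the product end, and look at the same four bonds once the ring atoms and the formaldehyde have taken their places: 98% into the stretch of the path in which the bonds change, the electronic energy at B3LYP-D3(BJ)/def2-SVP in the gas phase stands at 74.8 kcal/mol above the minimum at the reactant end of the path; O9-H3 is 0.99 Å long (bond order 0.71), C6-C2 is 1.50 Å long (0.91), O3-H3 is 1.54 Å long (0.13), C5-C6 is 2.60 Å long (0.05).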